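`C[C@@H:8](O)[O+:2]=[C-:1]N`

The forecaster thought at once of a shift of C8 from O2 to the neighbouring C1. The structures show what that amounts to. The reactant is `C[C@@H:8](O)[O+:2]=[C-:1]N`, where O2 carries the formal positive charge and C1 the formal negative one, with the amino group on C1. The product is `C[C@@H:8](O)[C:1](N)=[O:2]`. Between the two pictures C8-O2 breaks and C8-C1 forms, and C8, C1 and O2 make up a ring of three atoms at the transition state.

What did the forecaster make of the height of the barrier? The forecaster reasoned that C8 would take on cationic character in the shift. It reasoned that the hydroxyl and methyl groups on C8 should steady such a charge, so the barrier should come out below that of a plain alkyl shift. The forecaster argued, against this, that the amino group should make the reactant a stable species that would resist the change. The guessed barrier was meant as a balance of these two considerations.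

And what of the look of the transition state? The forecaster judged that the product should lie a great deal below the reactant in energy. The forecaster inferred that the transition state should therefore be early. The breaking bond was expected to be stretched only a little, and the forming bond was expected to be long.

The data set of Grambow, Pattanaik and Green gives the saddle point and the energies at ωB97X-D3/def2-TZVP: electronic energies in the gas phase, each side as the set optimised it. Ours, at B3LYP-D3(BJ)/def2-SVP on the set's geometries, are the bond orders (Wiberg, IAO basis), the IAO charges and any energy named at that level. The set checked that the motion of the imaginary mode fits the bonds that change, and it reports no path followed down from the saddle point. In the set the step runs the other way round, from the side told here as the product; the barrier at the set's level is counted from the set's own energies of the saddle point and of the side told here as the reactant.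

A sceptic wants the geometry checked before any energy. How long is the breaking bond before anything has happened to it? The optimised structure has a C8-O2 distance of 1.45 Å in the reactant. How long is it at the top? There the calculation finds a C8-O2 distance of 1.96 Å at the transition state. On that length, the forecast of 1.85 Å for C8-O2 was 0.11 Å too short, which counts as a hit.

The next thing to know is the other side of the three-membered ring. The saddle point shows a C8-C1 distance of 2.02 Å, to be set beside a C8-C1 distance of 1.53 Å in the product. The blind forecast of 2.15 Å for C8-C1 at the transition state was 0.13 Å too long, which counts as a hit.

Is this stationary point a saddle point at all? The frequencies give a single imaginary frequency of 747i cm-1.

Lengths alone do not say what share of the change each bond has made; bond orders are needed for that. The analysis gives C8-O2 with a bond order of 0.31 at the transition state and C8-C1 with a bond order of 0.38. The third side of the ring appears as C1-O2 with a bond order of 1.45. Turned into shares: C8-O2 has made 70% of its change in bond order, and C8-C1 has made 40% of its change in bond order. On average the two forming and breaking bonds stand at 55% of their change in bond order. As to where the transition state stands between the two sides, the blind forecast that the transition state would be early does not hold: the saddle point is central.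

Now the energies. What separates the two sides? The computed answer is a reaction energy that comes to -42.3 kcal/mol. What does the way back cost? It faces a 96.4 kcal/mol reverse barrier above the product. What remains to be known is the climb in the direction told here, and the saddle point stands for a barrier above the reactant that comes to 54.1 kcal/mol. For this last item, the blind forecast of 28.0 kcal/mol for the barrier was 26.1 kcal/mol too low.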